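`O=[C:5]=[C:2](F)F.FC(F)[C:6]#[C:7]C(F)(F)F`

One position changes here: the group on C6. I try four groups there: difluoromethyl, cyclobutyl, cyanomethyl and ethyl. Everything else stays fixed, so I start by drawing one member in full. I take the difluoromethyl member: `O=[C:5]=[C:2](F)F.FC(F)[C:6]#[C:7]C(F)(F)F>>O=[C:5]1[C:2](F)(F)[C:7](C(F)(F)F)=[C:6]1C(F)F`.

Now I read that drawing. One reactant is `O=[C:5]=[C:2](F)F`, the same in all four members. C5 carries the oxygen, and C2 carries two fluorines. The other reactant holds a triple bond between C6 and C7. C7 carries a trifluoromethyl group in every member. The product is drawn with a four-membered ring. Its ring atoms are C5, C2, C7 and C6. Two bonds form, C2-C7 and C5-C6. C2-C5 drops to a single bond. The triple bond between C6 and C7 is drawn as a double bond in the product. That settles what all four share.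

Next come the other three partners that vary: `FC(F)(F)[C:7]#[C:6]C1CCC1`, `N#CC[C:6]#[C:7]C(F)(F)F` and `CC[C:6]#[C:7]C(F)(F)F`. I compare them atom by atom. In each member a carbon is bound to C6. That carbon stands one bond from C6 and two bonds from C7. The varied group therefore sits directly on a reacting carbon. The ethyl and cyclobutyl groups hold carbon and hydrogen alone. In the cyclobutyl group, the attached carbon belongs to a ring. The difluoromethyl group has two fluorines on the attached carbon. The cyanomethyl group has a cyano group on the attached carbon. So I sort the members into two pairs as drawn: ethyl with cyclobutyl, difluoromethyl with cyanomethyl.

Two questions are open. How high is each barrier? Which other quantity changes along with it? I take them in that order, one quantity at a time.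

I need energies now. Unless something else is named, an energy here is an electronic energy at ωB97M-V/def2-TZVP on geometries from B3LYP-D3(BJ)/def2-SVP in the gas phase and a barrier is counted from the complex of the two partners. In rising order of the barrier in electronic energy above the complex of the two partners at ωB97M-V/def2-TZVP//B3LYP-D3(BJ)/def2-SVP in the gas phase: the cyclobutyl member, 14.0 kcal/mol, and the ethyl member, 14.1 kcal/mol, about the same; the cyanomethyl member, 15.6 kcal/mol, and the difluoromethyl member, 16.2 kcal/mol, about the same. Over the four members, the calculation finds a range of 2.2 kcal/mol between the lowest and the highest value of the barrier in electronic energy above the complex of the two partners at ωB97M-V/def2-TZVP//B3LYP-D3(BJ)/def2-SVP in the gas phase in the series.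

The reaction energy is my first candidate. I line the members up by it. In rising order of the reaction energy in electronic energy between the minima at the two ends of the path at ωB97M-V/def2-TZVP//B3LYP-D3(BJ)/def2-SVP in the gas phase: the cyclobutyl member, -70.3 kcal/mol, and the cyanomethyl member, -70.1 kcal/mol, and the difluoromethyl member, -69.5 kcal/mol, and the ethyl member, -69.4 kcal/mol, about the same.

I leave the ends of the path and go to the transition state. By bond order is meant the Wiberg bond order in the IAO basis, by charge the IAO charge, at B3LYP-D3(BJ)/def2-SVP. Where on the path does this point stand? The transition state is early in all four members. How far have the two new bonds come? The two forming bonds have made 22% of their change in bond order on average at the transition state of the difluoromethyl member, and the two forming bonds have made 25% of their change in bond order on average at the transition state of the cyclobutyl member. For the other two, the two forming bonds have made 22% of their change in bond order on average at the transition state of the cyanomethyl member, and the two forming bonds have made 23% of their change in bond order on average at the transition state of the ethyl member.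

That is an average, so I split it. Which of the two new bonds has come further? At the transition state of the difluoromethyl member, C2-C7 is less advanced than C5-C6, and at the transition state of the cyclobutyl member, C5-C6 is further along than C2-C7. I check the remaining pair too. At the transition state of the cyanomethyl member, C5-C6 is further along than C2-C7, and C5-C6 is further along than C2-C7 at the transition state of the ethyl member.

How evenly do the bonds change? I note a synchronicity of 0.48 at the transition state of the difluoromethyl member and a synchronicity of 0.45 at the transition state of the cyclobutyl member. Beside them I put a synchronicity of 0.47 at the transition state of the cyanomethyl member and a synchronicity of 0.45 at the transition state of the ethyl member.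

Now a length. C5-C6 is the new bond that touches the varied position, so I measure that one. The optimised structures have C5-C6 measuring 1.97 Å at the transition state of the difluoromethyl member and C5-C6 measuring 1.90 Å at the transition state of the cyclobutyl member. The other two have C5-C6 measuring 1.96 Å at the transition state of the cyanomethyl member and C5-C6 measuring 1.93 Å at the transition state of the ethyl member. Does the C5-C6 distance at the transition state go with the barrier?

Among the four members, in every pair that differs in both, the lower barrier in electronic energy above the complex of the two partners at ωB97M-V/def2-TZVP//B3LYP-D3(BJ)/def2-SVP in the gas phase goes with the shorter C5-C6 distance at the transition state; in one further pair the barrier differs though that distance does not.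

Charges are next, and I begin with the two carbons that arrive from `O=[C:5]=[C:2](F)F`. For the difluoromethyl member I write down 0.41 e on C2 at the transition state of the difluoromethyl member and 0.26 e on C5. I turn to the cyclobutyl member, with 0.40 e on C2 at the transition state of the cyclobutyl member and 0.27 e on C5. The cyanomethyl member has 0.41 e on C2 at the transition state of the cyanomethyl member and 0.26 e on C5. The ethyl member has 0.40 e on C2 at the transition state of the ethyl member and 0.27 e on C5.

Then I cross to the two carbons of the old triple bond. C6 carries the varied group, so I take it up now. In rising order of the charge on C6 at the transition state: the difluoromethyl member, -0.01 e; the cyanomethyl member, 0.04 e, and the cyclobutyl member, 0.06 e, and the ethyl member, 0.06 e, about the same. C7 carries the trifluoromethyl group in every member, and I take it up last. In rising order of the charge on C7 at the transition state: the cyclobutyl member, -0.05 e, and the ethyl member, -0.05 e, about the same; the cyanomethyl member, -0.02 e, and the difluoromethyl member, -0.01 e, about the same. Does the charge on C7 at the transition state go with the barrier?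

Among the four members, in every pair that differs in both, the lower barrier in electronic energy above the complex of the two partners at ωB97M-V/def2-TZVP//B3LYP-D3(BJ)/def2-SVP in the gas phase goes with the more negative charge on C7 at the transition state.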